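`COC(=O)C[N+:5]([BH-:8](C)C)=[CH2:7]>>COC(=O)C[N:5]([B:8](C)C)[CH3:7]`

`CC(=O)OC[N+:5]([BH-:8](C)C)=[CH2:7]>>CC(=O)OC[N:5]([B:8](C)C)[CH3:7]`

Each of the two reactions drawn here, read from left to right, is a hydride shift from boron to carbon in the Lewis adduct of a borane and an imine.

Single change between the two structures: the group on N5, and within it the order of two atoms. In the (methoxycarbonyl)methyl member, the methylene on N5 is bonded to a carbonyl carbon, and the ester oxygen beyond that carbon carries a methyl. In the acetoxymethyl member, the methylene on N5 is bonded to an oxygen, and that oxygen carries an acetyl. Same atoms in the group, with the carbonyl carbon and the ester oxygen swapped.

Everything else is common. Each reactant has N5 doubly bonded to the terminal methylene carbon C7 and singly bonded to B8; N5 bears a formal plus charge, B8 a formal minus. B8 also holds two methyl groups and the hydride H8. Reacting bonds, the same for both members: B8-H8 breaks, H8-C7 forms, and C7-N5 drops to a single bond. Position of the changed group: it hangs directly on N5, the atom between B8 and C7, which puts its methylene two bonds from each of those atoms. Each product is neutral, with no formal charges: C7 is now a methyl group on N5, and B8, with its two methyls, is bonded to N5 and has three neighbours. Each product keeps its own group on N5.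

Gaps of 1.0 kcal/mol or less are left uncalled; the energies in both media rest on the geometries optimised in the gas phase; electronic energy and the level B3LYP-D3(BJ)/def2-SVP hold for every barrier here; either member's barrier starts from the reactant at its lowest located minimum. In the gas phase one finds a barrier of 27.3 kcal/mol for the (methoxycarbonyl)methyl member and of 25.4 kcal/mol for the acetoxymethyl member; between the two lies a gap of 1.9 kcal/mol, the acetoxymethyl member being the lower. In a conductor-like polarizable continuum model of toluene the calculation gives 28.7 kcal/mol for the (methoxycarbonyl)methyl member and 27.2 kcal/mol for the acetoxymethyl member: the two lie 1.5 kcal/mol apart, and the acetoxymethyl member has the lower barrier. Going from the gas phase to the conductor-like model of toluene, the barrier of the (methoxycarbonyl)methyl member moves by +1.4 kcal/mol, that of the acetoxymethyl member by +1.8 kcal/mol; taken as the acetoxymethyl member's barrier less the (methoxycarbonyl)methyl member's, the gap is -1.9 kcal/mol in the gas phase and -1.5 kcal/mol in the conductor-like model of toluene, a move of 0.4 kcal/mol. With 115 pairs of 80 reactions of this class counted, a gap moves by 0.3 kcal/mol in the median where a barrier moves by 1.4 kcal/mol (sizes alone), and by 0.6 kcal/mol or less in eight pairs of ten; where the gap is called in the gas phase, in 75 pairs, the order holds in the conductor-like model of toluene in 71, turns in none and is too close to call in 4; this pair is one of those counted. When a further pair of the class is taken up, carry the gap over from the gas phase to the conductor-like model of toluene unchanged and allow 0.6 kcal/mol, which covers eight cases of ten; the barriers themselves move at least twice as far: 1.4 kcal/mol in the median against 0.3 kcal/mol; what is counted is how the change of medium carries through a pair, not the error of the continuum model. The gap of this pair moves by 0.4 kcal/mol, which lies within the 0.6 kcal/mol of eight in ten; the pair's order holds: the acetoxymethyl member has the lower barrier in the gas phase and in the conductor-like model of toluene.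

How often such an estimate holds was counted on some computed cases of the class; for further cases it may hold less often.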